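Two bonds have to form and two have to break in `c1n[cH:7][n:3][n:4][cH:8]1.CS[C:1]#[CH:9]>>CS[c:1]1[cH:7]nc[cH:8][cH:9]1.[N:4]#[N:3]`: C8-C9 and C7-C1 are the new ones, C8-N4 and N3-C7 the ones that are lost. The step drawn here, read from left to right, is a Diels-Alder reaction of a triazine or pyridazine with an alkyne in which dinitrogen leaves in the same kinetic step. From the saddle point the path followed at this level leads down to the aromatic ring and dinitrogen and passes the bicyclic adduct's geometry without stopping at a minimum. Partner A is `c1[cH:8][n:4][n:3][cH:7]n1`, which bears N3, N4, C7 and C8, and partner B is `[CH:9]#[C:1]SC`, which bears C1 and C9.

Partner A is a six-membered ring with three nitrogen atoms, and N3 and N4 are directly bonded to each other. C7 stands between N3 and the third ring nitrogen, whereas C8 stands between N4 and a ring carbon. In partner B, C1 carries the methylthio group, C9 carries a hydrogen atom, and a triple bond joins the two. The new bonds pair C1 with C7 and C9 with C8. The product ring is a pyridine in which C1 bears the methylthio group and C7 sits next to the ring nitrogen.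

Length and bond order serve to follow these bonds: bond orders are Wiberg bond orders in the IAO basis and charges are IAO charges, at B3LYP-D3(BJ)/def2-SVP. Do the two new bonds grow at one pace, or does one run ahead? Do the ring bonds to N3 and N4 loosen along with them? Which partner gives electrons, what does bending each partner cost, and how high is the climb?

The optimised saddle point has C8-C9 at 2.13 Å and C7-C1 at 2.24 Å and C8-N4 at 1.38 Å and N3-C7 at 1.38 Å at the transition state. For comparison, the new bonds finish with C8-C9 measuring 1.40 Å at the product end of the path and C7-C1 measuring 1.41 Å. The ring bonds start with C8-N4 measuring 1.33 Å at the reactant end of the path and N3-C7 measuring 1.33 Å. The motion across the saddle point is described by a single imaginary frequency of 481i cm-1. In that motion, of the stretching of the four forming and breaking bonds in the imaginary mode, C8-C9 makes up 52%, and of the stretching of the four forming and breaking bonds in the imaginary mode, C7-C1 makes up 45%.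

Bond orders turn the geometry into progress. C8-C9 has covered 25% of the way to its product bond order at the transition state, and C7-C1 has covered 23% of the way to its product bond order. C8-N4 has covered 16% of the way to its product bond order, and N3-C7 has covered 15% of the way to its product bond order. Along the path C8-C9 and C7-C1 change together, and along the path C8-N4 and N3-C7 change together. Along the path C8-N4 lags behind C8-C9, and along the path C7-C1 changes before N3-C7. The path runs in two stages through a single transition state, with no minimum between them. The four forming and breaking bonds have made 20% of their change in bond order on average at the transition state, and the saddle point is early.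

Energies come next. Unless something else is named, barriers are counted from the separated molecules and given in free energy (harmonic, 1 M), in the gas phase, at ωB97X-D/def2-TZVP//B3LYP-D3(BJ)/def2-SVP. The frontier orbitals offer one measure of which partner gives electrons: the gap from the HOMO of partner B to the LUMO of partner A at B3LYP-D3(BJ)/def2-SVP, 3.9 eV, is smaller than the gap from the HOMO of partner A to the LUMO of partner B at B3LYP-D3(BJ)/def2-SVP, 6.5 eV. Turning to the charges, partner A has taken up 0.03 e of charge at the transition state, and partner B has given up 0.03 e of charge at the transition state.

What does it cost to bring each partner into shape? The electronic distortion energy of partner A at B3LYP-D3(BJ)/def2-SVP in the gas phase, 20.1 kcal/mol, is larger than that of partner B, 12.2 kcal/mol. The 20.1 kcal/mol of electronic energy to distort partner A, the 12.2 kcal/mol of electronic energy to distort partner B and the electronic interaction energy of -13.8 kcal/mol between them add up to the barrier of 18.5 kcal/mol in electronic energy above the separated molecules at B3LYP-D3(BJ)/def2-SVP in the gas phase.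

How high is the climb in free energy? The calculation gives a barrier that comes to 36.7 kcal/mol above the separated molecules, in free energy (harmonic, 1 M) at ωB97X-D/def2-TZVP//B3LYP-D3(BJ)/def2-SVP in the gas phase. Where does the step end? It ends with a reaction energy of -96.3 kcal/mol between the separate, relaxed molecules of the two sides, in free energy (harmonic, 1 M) at ωB97X-D/def2-TZVP//B3LYP-D3(BJ)/def2-SVP in the gas phase.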